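Notes to self on a forecast made blind. What the forecaster could see: the two reactants, `[H]/[N:5]=[NH+:4]/[C-:7](C)C` and `N#[C:6][CH3:9]`, the product `C[C:7](C)([NH:4][NH:5][C:6]#N)[CH3:9]`, and which bonds change. What it could see nothing of: any length, bond order or energy from the calculation.

Reading the drawings myself. In the first reactant C7 carries a formal negative charge and two methyl groups, N4 next to it carries the formal positive charge, and N5 sits at the far side of N4. The second reactant is a methyl carbon C9 bonded to the cyano carbon C6. In the product C9 is attached to C7 and the cyano group hangs on N5. Between the two drawings C7-C9 forms, N5-C6 forms and C9-C6 breaks. N4-N5 drops to a single bond. The reacting atoms C7, N4, N5, C6 and C9 form a ring of five atoms at the saddle point.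

Now the forecaster's reasoning, kept short. The forecaster reasoned that cutting a saturated carbon-carbon single bond should be intrinsically costly. It mistakenly thought the methyl carbon was neither polarised nor activated (the cyano group in fact polarises it and activates its C-H bonds), and so reasoned that attack by C7 there should be hard. The forecaster judged the first reactant to be high in energy, but it expected this to help the barrier hardly at all. On those reasons it expected a very high barrier. The forecaster pictured the cyano carbon as electrophilic, so that it should accept N5 readily. It therefore guessed a tighter contact for N5-C6 than for C7-C9 at the saddle point. For the overall look it expected a transition state that would be central.

Bond orders (Wiberg, IAO basis) and IAO charges are ours, at B3LYP-D3(BJ)/def2-SVP on the geometries of the RGD1 data set. The saddle point and the energies are that set's own: electronic energies at B3LYP-D3/TZVP in the gas phase, each side as the set optimised it, each molecule on its own. The set assigned the saddle point to this reaction with a trained classifier, and it reports no path followed from it at a DFT level.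

Geometry comes before energies in these notes. The carbon-carbon contact that forms appears in the optimised saddle point as C7-C9 at 2.44 Å at the transition state. The forecast of 2.30 Å for C7-C9 was 0.14 Å too short, which counts as a hit. The nitrogen-carbon contact is next, and the same structure has N5-C6 at 1.46 Å. For that distance, the forecast of 1.80 Å for N5-C6 was 0.34 Å too long. The bond that breaks shows up as C9-C6 at 2.04 Å.

The bond orders go with these lengths. I find a C7-C9 bond order of 0.31, an N5-C6 bond order of 0.94 and a C9-C6 bond order of 0.49. For the two bonds that join C7, N4 and N5 there are a C7-N4 bond order of 1.33 and an N4-N5 bond order of 1.04.

Turned into shares of each bond's change: C7-C9 stands at 31% of its change in bond order, and N5-C6 stands at 78% of its change in bond order. For the breaking bond, C9-C6 stands at 55% of its change in bond order. Comparing the two forming bonds in this one picture, N5-C6 is further along than C7-C9 at the transition state. Also worth noting down: C9-C6 is further along than C7-C9 at the transition state. The calculation also assigns a synchronicity of 0.79 at the transition state. On average the three forming and breaking bonds stand at 55% of their change in bond order at the transition state. As to where the saddle point sits between the two sides, the blind forecast that the transition state would be central holds: this is a central transition state.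

Energies close the notes. The calculation gives a reaction energy that comes to -21.4 kcal/mol. For the back reaction there is a reverse barrier of 78.3 kcal/mol above the product. In the forward direction the data set has a barrier above the separate reactants that comes to 56.8 kcal/mol. The blind forecast of 52.0 kcal/mol for the barrier was 4.8 kcal/mol too low.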